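`COC(=O)[N-:5][N+:6](C)=[CH2:9].C[CH:1]=[CH2:7]`

C9-C1 and N5-C7 are the two new bonds of the reaction `COC(=O)[N-:5][N+:6](C)=[CH2:9].C[CH:1]=[CH2:7]>>COC(=O)[N:5]1[N:6](C)[CH2:9][C@@H:1](C)[CH2:7]1`. The step drawn here, read from left to right, is a 1,3-dipolar cycloaddition of an azomethine imine to an alkene. On the left stands a chain of three atoms: N5, N6 and C9. N5 carries the formal negative charge and a methoxycarbonyl group, a methyl ester attached through its carbonyl carbon. N6 carries the formal positive charge and a methyl group, and C9 is a methylene carbon joined to N6 by a double bond. The other molecule is propene: C1 bears the methyl group and one hydrogen, and C7 is the terminal methylene carbon of the double bond C1-C7. The drawing joins the ends of the chain to the ends of the alkene in one way: the methylene carbon C9 bonds to the substituted carbon C1, and the negatively charged nitrogen N5 bonds to the terminal carbon C7. C9-N6 drops to a single bond, and C1-C7 drops to a single bond. The product is a neutral five-membered ring that holds N5, N6, C9, C1 and C7; C1 is now a stereocentre, drawn in one configuration. B3LYP-D3(BJ)/def2-SVP for energies, geometries and harmonic frequencies alike, ideal gases at 298.15 K and 1 atm each; in this class two molecules meet at the saddle point, and barriers count from the separated molecules. Zero-point energy, thermal enthalpy and entropy all change on the way up; the first two changes, and minus the temperature times the third, make the electronic barrier a free energy of activation. This step has an electronic barrier of 2.6 kcal/mol; in free energy it stands at 16.9 kcal/mol: a correction of +14.3 kcal/mol. Taken alone the entropy term amounts to +13.3 kcal/mol; joining two freely moving molecules into one unit at the saddle point trades translation and rotation for vibration. In the 101 steps counted for this class the median correction is +14.6 kcal/mol, four in five from +13.8 kcal/mol to +15.4 kcal/mol; this step's correction lies inside that range. For a further step of the class: its electronic barrier plus 14.6 kcal/mol, margin 0.8 kcal/mol: enough in at least four of five counted steps. Checked on this step itself: 17.2 kcal/mol from the rule, 16.9 kcal/mol from the calculation, a distance of 0.3 kcal/mol, inside the margin.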